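What happens to the barrier of the step `N#Cc1cccc(/[CH:7]=[CH:4]\[CH:1]=[CH:5]/[CH:2]=[CH2:9])c1>>N#Cc1cccc([C@@H:7]2[CH2:9][CH:2]=[CH:5][CH:1]=[CH:4]2)c1` when the 3-cyanophenyl group on C7 is replaced by the methylcarbamoyl group of `CNC(=O)/[CH:7]=[CH:4]\[CH:1]=[CH:5]/[CH:2]=[CH2:9]>>CNC(=O)[C@@H:7]1[CH2:9][CH:2]=[CH:5][CH:1]=[CH:4]1`?

As drawn, both reactants are open chains of six carbons in the sequence C7, C4, C1, C5, C2, C9, with double bonds at C4-C7, C5-C1 and C9-C2. C9 is a bare methylene end in both members. C7 carries the group that varies, and C7 is itself a reacting atom, the one that gains the new bond to C9. C4, next to it, bears a hydrogen and no group. In the drawn product C9-C7 closes the ring, C2-C5 and C1-C4 rise to double bonds, and C9-C2, C5-C1 and C4-C7 drop to single bonds.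

From these structures the forecaster reasoned that the 3-cyanophenyl group would stabilize the open reactant by extending its conjugation. It expected that group to give back comparatively little at the transition state, where C7 would be turning pyramidal. The forecaster thought that a carbonyl directly on C7 would polarize the triene and ease the closure. It expected the methylcarbamoyl group to stay conjugated as the chain end bends. The forecaster concluded that the methylcarbamoyl member would have the lower barrier, and it guessed how wide the gap between the two barriers would be.

Energies are given in electronic energy at ωB97M-V/def2-TZVP//B3LYP-D3(BJ)/def2-SVP in the gas phase and a barrier is counted from the reactant at its lowest located minimum, unless something else is named. On the order of the two members, the blind forecast that the methylcarbamoyl member would have the lower barrier holds: the barrier in electronic energy above the reactant at its lowest located minimum at ωB97M-V/def2-TZVP//B3LYP-D3(BJ)/def2-SVP in the gas phase for the 3-cyanophenyl member, 32.3 kcal/mol, is higher than that for the methylcarbamoyl member, 30.1 kcal/mol. The blind forecast of 2.0 kcal/mol for the gap by which the methylcarbamoyl member would lie below the other, both barriers taken in electronic energy above the reactant at its lowest located minimum at ωB97M-V/def2-TZVP//B3LYP-D3(BJ)/def2-SVP in the gas phase, came out 0.2 kcal/mol too small, which counts as a hit. In the calculation, with the methylcarbamoyl group on C7 in place of the 3-cyanophenyl group, the barrier in electronic energy above the reactant at its lowest located minimum at ωB97M-V/def2-TZVP//B3LYP-D3(BJ)/def2-SVP in the gas phase of the methylcarbamoyl member lies 2.2 kcal/mol below that of the 3-cyanophenyl member.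

The transition states of the two members are the next thing to inspect, beginning with the new bond at the atom that bears the group. The charges are IAO charges and the bond orders are of Wiberg's kind, in the IAO basis, at B3LYP-D3(BJ)/def2-SVP. The two members are about the same in the share of its change in bond order that C9-C7 has made and the charge on C9, all at the transition state. The transition state is early in both members. The methylcarbamoyl member has an s-trans transition state: the oxygen of its non-reacting carbonyl group lies on the side of its bond to C7 away from the double bond C4-C7. At C7 itself, which bears the changed group, the charge on C7 at the transition state of the methylcarbamoyl member, -0.18 e, is more negative than that at the transition state of the 3-cyanophenyl member, -0.13 e.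

At the closed ring where the step ends, the reaction energy in electronic energy between the reactant and the product, each at its lowest located minimum at ωB97M-V/def2-TZVP//B3LYP-D3(BJ)/def2-SVP in the gas phase for the 3-cyanophenyl member, -18.5 kcal/mol, is higher than that for the methylcarbamoyl member, -20.2 kcal/mol. Finally, for the method that optimised the geometries, the barrier in electronic energy above the reactant at its lowest located minimum at B3LYP-D3(BJ)/def2-SVP in the gas phase for the 3-cyanophenyl member, 30.3 kcal/mol, is higher than that for the methylcarbamoyl member, 29.2 kcal/mol.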